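`Oc1n[c:3]([NH2:2])[n:8][nH]1`

An amino group sits on ring carbon C3, and ring nitrogen N8 stands next to C3, in `Oc1n[c:3]([NH2:2])[n:8][nH]1>>O[c+]1[n-][c+:3]([NH-:2])[nH:8][nH]1`. Sorted by what happens to the bonds, this step stands with steps that start from one molecule, from two public data sets, recomputed at one level, in which likewise a hydrogen-nitrogen bond forms and a hydrogen-nitrogen bond breaks. The class takes in which changing bonds share an atom and leaves out all else in a structure; in size the members go up to 10 non-hydrogen atoms. The reactant is a neutral five-membered ring of two carbons and three nitrogens, with the amino nitrogen N2 on C3 and a hydroxyl group on the other ring carbon. N8 lies between C3 and a ring nitrogen that bears a hydrogen, and it carries no hydrogen of its own as drawn. The third ring nitrogen, also free of hydrogen, links C3 to the carbon with the hydroxyl group. H2 is one of the two hydrogens on N2. In the same step N2-H2 breaks and N8-H2 forms. At the saddle point the reacting atoms N2, C3, N8 and H2 form a ring of four atoms. New in the product is the hydrogen on N8, which gives two adjacent ring nitrogens a hydrogen each. N2 bears one hydrogen and a formal negative charge, C3 and the hydroxyl-bearing carbon bear formal positive charges, and the ring nitrogen between those two carbons bears a formal negative charge. In this class one molecule passes through the saddle point; its barriers here are measured from the minimum at the reactant end of the path, at B3LYP-D3(BJ)/def2-SVP, gas phase, on that level's own geometries and harmonic frequencies. A barrier with zero-point energy is the electronic barrier plus the change in the energy that vibrations retain at absolute zero. This step's barrier: 63.8 kcal/mol in electronic energy, 60.2 kcal/mol with zero-point energy; the correction is -3.6 kcal/mol. In the 60 steps counted for this class the median correction is -3.4 kcal/mol, four in five from -4.0 kcal/mol to -2.8 kcal/mol; this step's correction lies inside that range. An estimate for a further step of the class: its electronic barrier with 3.4 kcal/mol taken off, give or take 0.6 kcal/mol; at least four counted steps in five bear that out. Tried on this step: 63.8 kcal/mol with 3.4 kcal/mol taken off comes to 60.4 kcal/mol; the calculation gives 60.2 kcal/mol: 0.2 kcal/mol off, inside the margin.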